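`C[N+:8](=[CH2:1])[N-:5]C(=O)c1ccccc1.CS[C:2]#[CH:9]`

Look at the two bonds that have to be made, C1-C2 and N5-C9, and find them in the reaction as drawn: `C[N+:8](=[CH2:1])[N-:5]C(=O)c1ccccc1.CS[C:2]#[CH:9]>>CS[C:2]1=[CH:9][N:5](C(=O)c2ccccc2)[N:8](C)[CH2:1]1`. No bond is drawn as breaking. C1-N8 drops to a single bond. C2-C9 is drawn triple on the left and double on the right. The step drawn here, read from left to right, is a 1,3-dipolar cycloaddition of an azomethine imine to an alkyne.

Now take the partners atom by atom. In `[CH2:1]=[N+:8](C)[N-:5]C(=O)c1ccccc1`, N8 carries the positive formal charge and a methyl group, and it is double-bonded to C1, a methylene end. N5, joined to N8, carries the negative formal charge and a benzoyl group. In `[CH:9]#[C:2]SC`, C2 carries the methylthio group and C9 carries one hydrogen.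

Now join C1 to C2 and N5 to C9, and you can see that a ring closes. The ring in the product has five members, two of them nitrogen, and both formal charges are gone. Walk round that ring and check each atom. C2 keeps its methylthio group and is double-bonded to C9. C9 keeps its hydrogen and is now bound to N5. N5 keeps its benzoyl group, N8 keeps its methyl group, and C1 has become a ring methylene between N8 and C2.

So you have the structures at both ends, and we can go along the path. For what comes next, here the level is B3LYP-D3(BJ)/def2-SVP in the gas phase, energies are told in electronic energy and a barrier is measured from the complex of the two partners, save where something else is named. Also, bond orders are Wiberg bond orders in the IAO basis.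

Keep your eye on C1-C2 and N5-C9: 3% into the stretch of the path in which the bonds change, the electronic energy at B3LYP-D3(BJ)/def2-SVP in the gas phase stands at 4.2 kcal/mol above the complex of the two partners; C1-C2 is 2.77 Å long (bond order 0.06), N5-C9 is 2.56 Å long (0.08).

Where does the transition state lie? 37% of the stretch of the path in which the bonds change lies before the transition state.

How high is the barrier? The computed path has a barrier that comes to 8.3 kcal/mol above the complex of the two partners, in electronic energy at B3LYP-D3(BJ)/def2-SVP in the gas phase. Beside it stands a barrier that comes to 10.8 kcal/mol above the complex of the two partners, in electronic energy at ωB97M-V/def2-TZVP//B3LYP-D3(BJ)/def2-SVP in the gas phase.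

How far have the bonds come at that transition state? Judged by how far the bond changes have come at the transition state, 25% on average (under 40% early, over 60% late), the transition state is early; the per cent of the stretch says where it lies on the way, which is another measure. Overall, the path runs in one stage.

Now look at C1-C2 and N5-C9 once more: 51% into the stretch of the path in which the bonds change, the electronic energy at B3LYP-D3(BJ)/def2-SVP in the gas phase stands at 6.0 kcal/mol above the complex of the two partners; C1-C2 is 2.11 Å long (bond order 0.46), N5-C9 is 2.11 Å long (0.43).

Note that at 51% of that stretch the path is not yet at its end: the energy there lies 62.9 kcal/mol above the minimum at the product end of the path. The calculation gives a reaction energy of -56.9 kcal/mol between the minima at the two ends of the path, in electronic energy at B3LYP-D3(BJ)/def2-SVP in the gas phase.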